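What stands on the reacting atoms? In the azide `CC(C)(C)[N:1]=[N+:5]=[N-:4]` the nitrogen N1 carries a tert-butyl group, N5 is the central nitrogen with the positive formal charge, and N4 is the free end with the negative one. In the alkene `[CH2:8]=[CH:6]COC` the carbon C6 carries a methoxymethyl arm, while C8 is a plain methylene end.

Which bonds must change to reach `COC[C@@H:6]1[CH2:8][N:4]=[N:5][N:1]1C(C)(C)C`? N1-C6 forms and N4-C8 forms. C6-C8 and N1-N5 each drop to a single bond. The reacting atoms N1, N5, N4, C8 and C6 close a ring of five.

How high should the climb be? The forecaster reasoned that the large group on N1 would come to lie next to the substituted carbon C6, and it reasoned that this would push the barrier up. The forecaster thought that the tert-butyl group would do little to activate the dipole. To the forecaster the methoxymethyl arm should behave like an ordinary alkyl group, so that the alkene would offer no acceleration.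

And the energy of the reaction? The forecaster reasoned that two sigma bonds would replace two pi bonds in a ring that should be comfortable. It reasoned that the release would be trimmed by the nitrogen-nitrogen double bond that remains and by the closeness of the two substituents.

A convention comes before any energy: energies are given in electronic energy at ωB97M-V/def2-TZVP//B3LYP-D3(BJ)/def2-SVP in the gas phase, unless something else is named, and a barrier is counted from the separated molecules. The calculation gives a barrier of 19.5 kcal/mol in electronic energy above the separated molecules at ωB97M-V/def2-TZVP//B3LYP-D3(BJ)/def2-SVP in the gas phase. On the climb, the blind forecast of 23.0 kcal/mol for the barrier in electronic energy above the separated molecules at ωB97M-V/def2-TZVP//B3LYP-D3(BJ)/def2-SVP in the gas phase came out 3.5 kcal/mol too high. For the whole step the calculation gives a reaction energy of -29.5 kcal/mol in electronic energy between the separate, relaxed molecules of the two sides at ωB97M-V/def2-TZVP//B3LYP-D3(BJ)/def2-SVP in the gas phase. On that quantity, the blind forecast of -29.0 kcal/mol for the reaction energy in electronic energy between the separate, relaxed molecules of the two sides at ωB97M-V/def2-TZVP//B3LYP-D3(BJ)/def2-SVP in the gas phase came out 0.5 kcal/mol too high, which counts as a hit.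

From where else can the same saddle point be counted? The two partners form a complex on their way to it, and from that minimum the calculation gives a barrier of 23.8 kcal/mol in electronic energy above the complex of the two partners at ωB97M-V/def2-TZVP//B3LYP-D3(BJ)/def2-SVP in the gas phase. The geometry's own level has both zeros as well: counted from the complex of the two partners the barrier in electronic energy at B3LYP-D3(BJ)/def2-SVP in the gas phase is 7.1 kcal/mol higher than counted from the separated molecules. Keep basis-set superposition in mind: with a double-zeta basis, partners that sit close use each other's basis functions, so the complex and the saddle point both come out a few kcal/mol too low relative to the separated molecules.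

What do other levels make of the same geometry? According to the calculation, on this one geometry the barrier in electronic energy above the separated molecules in the gas phase comes to 12.3 kcal/mol at B3LYP-D3(BJ)/def2-SVP, 16.6 kcal/mol at PBE0-D3(BJ)/def2-TZVP, 16.1 kcal/mol at ωB97X-D/def2-SVP, 21.1 kcal/mol at ωB97X-D/def2-TZVP and 19.5 kcal/mol at ωB97M-V/def2-TZVP. Each can be set against the geometry's own level. For one functional, going from B3LYP-D3(BJ)/def2-SVP to PBE0-D3(BJ)/def2-TZVP//B3LYP-D3(BJ)/def2-SVP, in electronic energy in the gas phase, raises the barrier, counted from the separated molecules, by 4.3 kcal/mol. For another, going from B3LYP-D3(BJ)/def2-SVP to ωB97X-D/def2-SVP//B3LYP-D3(BJ)/def2-SVP, in electronic energy in the gas phase, raises the barrier, counted from the separated molecules, by 3.8 kcal/mol. With that same functional in the triple-zeta basis, going from B3LYP-D3(BJ)/def2-SVP to ωB97X-D/def2-TZVP//B3LYP-D3(BJ)/def2-SVP, in electronic energy in the gas phase, raises the barrier, counted from the separated molecules, by 8.9 kcal/mol.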